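What did the forecaster have? Structures, the bonds that change, the level and the medium. What did it lack? Every number of the calculation. I start where it started, with the drawing: `Fc1ccc([C:9]#[N+:4][CH2-:5])cc1.COB(OC)[C:1]#[CH:3]>>COB(OC)[C:1]1=[CH:3][CH2:5][N:4]=[C:9]1c1ccc(F)cc1`.

The step drawn here, read from left to right, is a 1,3-dipolar cycloaddition of a nitrile ylide to an alkyne.

Partner A is `[CH2-:5][N+:4]#[C:9]c1ccc(F)cc1`, which bears N4, C5 and C9, and partner B is `[CH:3]#[C:1]B(OC)OC`, which bears C1 and C3.

I read the atoms one by one. C5 is a methylene end with a formal negative charge. N4 carries a formal positive charge and is triply bound to C9. C9 bears the fluorophenyl ring. In partner B, C1 bears the boron atom with its two methoxy groups, and C3 carries hydrogen. Two bonds form: C9-C1 and C5-C3. C1-C3 drops to a double bond, and so does N4-C9. The product holds a five-membered ring.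

Now the forecaster's line of thought. The forecaster reasoned, probably mistakenly, that the highest occupied orbital of partner A would be concentrated on C5; in such a nitrile ylide that orbital is usually taken to be at least as large on C9. It reasoned that the empty p orbital on boron would draw electron density out of the alkyne. That pull should make C3 the electrophilic end. The forecaster concluded that the lobe of C5 reaching toward C3 would be the main interaction. C5-C3 should therefore be well advanced at the transition state, and C9-C1 should trail it. The forecaster argued that the aryl ring on C9 would slow closure at that end. It guessed a length for each of the two bonds. The forecaster expected a small frontier orbital gap and a linear alkyne that should bend easily. From these it guessed a figure for the barrier above the separated molecules. The forecaster judged that the transition state would be early, since both forming bonds should still be long.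

Now the calculation, one item at a time. I begin with the bond at the methylene end. The optimised saddle point has a C5-C3 distance of 2.25 Å at the transition state. The forecast of 2.25 Å for C5-C3 is exactly the calculated value and counts as a hit. The finished ring has a C5-C3 distance of 1.50 Å at the product end of the path.

Next, the bond at the aryl end. Here the computed structure shows a C9-C1 distance of 2.65 Å at the transition state. The forecast of 2.65 Å for C9-C1 is exactly the calculated value and counts as a hit. In the product I find a C9-C1 distance of 1.49 Å at the product end of the path.

Lengths alone leave me wanting bond orders. I fix the terms: the charges are IAO charges and the bond orders are of Wiberg's kind, in the IAO basis, at B3LYP-D3(BJ)/def2-SVP. The saddle point carries a bond order of 0.14 for C9-C1 at the transition state and a bond order of 0.28 for C5-C3. I turn those into progress. C9-C1 has covered 12% of the way to its product bond order, and C5-C3 has covered 26% of the way to its product bond order. The two forming bonds have made 19% of their change in bond order on average. The bonds already present count too, with a bond order of 2.60 for C1-C3 and a bond order of 1.45 for C5-N4. Does the path stop anywhere on the way? The path runs in one stage. The blind forecast that the transition state would be early holds: the saddle point is early.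

Charge moves between the partners. Partner A has given up 0.18 e of charge at the transition state, and partner B has taken up 0.18 e of charge at the transition state. On the orbital side, I set the HOMO of partner A at -5.5 eV at B3LYP-D3(BJ)/def2-SVP against the LUMO of partner B at -0.4 eV at B3LYP-D3(BJ)/def2-SVP. The gap from the HOMO of partner B to the LUMO of partner A at B3LYP-D3(BJ)/def2-SVP, 6.1 eV, is larger than the gap from the HOMO of partner A to the LUMO of partner B at B3LYP-D3(BJ)/def2-SVP, 5.1 eV.

Energies come last. My convention for them: the setting, unless another is named: electronic energy, ωB97M-V/def2-TZVP//B3LYP-D3(BJ)/def2-SVP, the gas phase, with a barrier measured from the separated molecules. The whole step comes to a -91.0 kcal/mol reaction energy in electronic energy between the separate, relaxed molecules of the two sides at ωB97M-V/def2-TZVP//B3LYP-D3(BJ)/def2-SVP in the gas phase. What does reaching the saddle point cost each partner? The electronic distortion energy of partner A at B3LYP-D3(BJ)/def2-SVP in the gas phase, 10.3 kcal/mol, is larger than that of partner B, 5.5 kcal/mol. Opposite that stands an electronic interaction energy of -18.9 kcal/mol between the two distorted partners at the transition state at B3LYP-D3(BJ)/def2-SVP in the gas phase.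

Now the height itself. One count gives a barrier that comes to 8.2 kcal/mol in electronic energy above the complex of the two partners at ωB97M-V/def2-TZVP//B3LYP-D3(BJ)/def2-SVP in the gas phase. The other count gives a barrier that comes to 1.3 kcal/mol in electronic energy above the separated molecules at ωB97M-V/def2-TZVP//B3LYP-D3(BJ)/def2-SVP in the gas phase. The blind forecast of 6.0 kcal/mol for the barrier in electronic energy above the separated molecules at ωB97M-V/def2-TZVP//B3LYP-D3(BJ)/def2-SVP in the gas phase lies 4.7 kcal/mol over the calculated value.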